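I start with the drawing: `C[Si](C)(C)C[C@@H:6]([C:9](C)=[O:1])[SiH3:4]>>C[Si](C)(C)C/[CH:6]=[C:9](\C)[O:1][SiH3:4]`. C6 carries the silyl group on Si4, a hydrogen and a trimethylsilylmethyl group. C9, next door, carries a methyl group and the carbonyl oxygen O1. I commit to the bond changes now. Si4-O1 forms and Si4-C6 breaks. C6-C9 rises to a double bond and C9-O1 drops to a single bond.

As drawn, from left to right, this step is a 1,3-shift of a silyl group from carbon to oxygen.

What should the energy do? From these structures one would expect energy to be released. The forecaster reasoned that the silicon-oxygen bond would be considerably stronger than the silicon-carbon bond. It reasoned that this bond and the new carbon-carbon double bond would compensate for the lost carbonyl. Oxygen lone pairs conjugating with the alkene should add stabilization, and the silicon on the side chain should help if the shift had polar character. The forecaster concluded that the reaction energy would be clearly negative. For the barrier the forecaster pictured pentacoordinate silicon bridging C6 and O1. It thought silicon would accommodate this well. It expected poor orbital overlap in that geometry to cost energy all the same.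

Now I need numbers, and I fix my convention. Energies are given in electronic energy at ωB97M-V/def2-TZVP//B3LYP-D3(BJ)/def2-SVP in the gas phase, unless something else is named, and a barrier is counted from the reactant at its lowest located minimum.

I go to the saddle point. The calculation gives a 25.8 kcal/mol barrier in electronic energy above the reactant at its lowest located minimum at ωB97M-V/def2-TZVP//B3LYP-D3(BJ)/def2-SVP in the gas phase. The blind forecast of 31.0 kcal/mol for the barrier in electronic energy above the reactant at its lowest located minimum at ωB97M-V/def2-TZVP//B3LYP-D3(BJ)/def2-SVP in the gas phase came out 5.2 kcal/mol too high.

Next I change the kind of energy, one term at a time. Adding vibrations, I get a 25.1 kcal/mol barrier in electronic energy with zero-point energy above the reactant at its lowest located minimum at ωB97M-V/def2-TZVP//B3LYP-D3(BJ)/def2-SVP in the gas phase. I write down a 24.7 kcal/mol barrier in enthalpy above the reactant at its lowest located minimum at ωB97M-V/def2-TZVP//B3LYP-D3(BJ)/def2-SVP in the gas phase.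

The free energy of activation is the free-energy gap between the reactant and the saddle point, the quantity that governs the rate. I start its treatment with a 25.8 kcal/mol barrier in free energy (harmonic, 1 atm) above the reactant at its lowest located minimum at ωB97M-V/def2-TZVP//B3LYP-D3(BJ)/def2-SVP in the gas phase. The other standard state brings a 25.8 kcal/mol barrier in free energy (harmonic, 1 M) above the reactant at its lowest located minimum at ωB97M-V/def2-TZVP//B3LYP-D3(BJ)/def2-SVP in the gas phase. Treating the low modes gives a 25.6 kcal/mol barrier in free energy (low modes after Grimme, 1 atm) above the reactant at its lowest located minimum at ωB97M-V/def2-TZVP//B3LYP-D3(BJ)/def2-SVP in the gas phase. Both changes at once yield a 25.6 kcal/mol barrier in free energy (low modes after Grimme, 1 M) above the reactant at its lowest located minimum at ωB97M-V/def2-TZVP//B3LYP-D3(BJ)/def2-SVP in the gas phase.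

I keep the geometries and swap the functional. On the geometries optimised at B3LYP-D3(BJ)/def2-SVP, the saddle point's and those of the minima on both sides, the barrier in electronic energy above the reactant at its lowest located minimum in the gas phase comes to 29.6 kcal/mol at B3LYP-D3(BJ)/def2-SVP, 28.5 kcal/mol at M06-2X/6-31G(d), 26.5 kcal/mol at M06-2X/def2-TZVP, 27.7 kcal/mol at ωB97X-D/def2-TZVP and 25.8 kcal/mol at ωB97M-V/def2-TZVP. I compare two of these with the starting level. In electronic energy in the gas phase, the change from B3LYP-D3(BJ)/def2-SVP to M06-2X/def2-TZVP//B3LYP-D3(BJ)/def2-SVP lowers the barrier, counted from the reactant at its lowest located minimum, by 3.1 kcal/mol. Likewise, in electronic energy in the gas phase, the change from B3LYP-D3(BJ)/def2-SVP to ωB97X-D/def2-TZVP//B3LYP-D3(BJ)/def2-SVP lowers the barrier, counted from the reactant at its lowest located minimum, by 1.9 kcal/mol.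

Solvent comes last. Going from the gas phase to a conductor-like polarizable continuum model of acetonitrile at B3LYP-D3(BJ)/def2-SVP, in electronic energy, moves the barrier, counted from the reactant at its lowest located minimum, by 0.4 kcal/mol, which counts as about the same. The second model agrees in kind: going from the gas phase to the SMD (solvation model based on density) continuum model of acetonitrile at B3LYP-D3(BJ)/def2-SVP, in electronic energy, moves the barrier, counted from the reactant at its lowest located minimum, by 0.2 kcal/mol, which counts as about the same. Then I take the other solvent. Going from the gas phase to a conductor-like polarizable continuum model of toluene at B3LYP-D3(BJ)/def2-SVP, in electronic energy, moves the barrier, counted from the reactant at its lowest located minimum, by 0.2 kcal/mol, which counts as about the same. I finish the solvents here: going from the gas phase to the SMD (solvation model based on density) continuum model of toluene at B3LYP-D3(BJ)/def2-SVP, in electronic energy, moves the barrier, counted from the reactant at its lowest located minimum, by 0.2 kcal/mol, which counts as about the same.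

Where does the step lead? The path closes with a -11.8 kcal/mol reaction energy in electronic energy between the minima at the two ends of the path at ωB97M-V/def2-TZVP//B3LYP-D3(BJ)/def2-SVP in the gas phase. Beside it stands a -9.7 kcal/mol reaction energy in electronic energy between the minima at the two ends of the path at B3LYP-D3(BJ)/def2-SVP in the gas phase. I finish with a -9.0 kcal/mol reaction energy in electronic energy between the separate, relaxed molecules of the two sides at ωB97M-V/def2-TZVP//B3LYP-D3(BJ)/def2-SVP in the gas phase. The blind forecast of -17.0 kcal/mol for the reaction energy in electronic energy between the separate, relaxed molecules of the two sides at ωB97M-V/def2-TZVP//B3LYP-D3(BJ)/def2-SVP in the gas phase came out 8.0 kcal/mol too low.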